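`[cH:1]1ccnc2[c:7]1[n:4]([c:8](n2)[O:3]C1(CCC1)C(=O)O)-[c:6]1[cH:10]cc(c2ccc[cH:2][c:5]12)C1CC1`

The bond that moves is N4-C6, the single link between the ring systems of this molecule: `[cH:1]1ccnc2[c:7]1[n:4]([c:8](n2)[O:3]C1(CCC1)C(=O)O)-[c:6]1[cH:10]cc(c2ccc[cH:2][c:5]12)C1CC1`. N4 sits in the imidazole half of a fused imidazole and pyridine, and C6 sits in a naphthalene with a cyclopropyl group on the far side of the same ring. No bond forms or breaks: this is the passage of two linked aromatic rings through a common plane. Around N4-C6, C8 bears an ether oxygen, C7 belongs to a fused ring, C5 belongs to a fused ring and C10 bears a hydrogen. The ether oxygen O3 leads to a cyclobutane ring, and the ring carbon it reaches also holds a carboxylic acid. Both energies and geometries rest on OrbMol v2, a neural network potential. In the flat form C8 lines up with C10, and C7 with C5. H1 sits on the pyridine ring beside C7, H2 sits on the outer naphthalene ring beside C5, and H10 sits on C10. The drawing leaves the shape of the passage open. Does the turn reach the plane at the top, or does it stop short? The twist about N4-C6 goes from about 65° in the form it leaves to 23° at the transition state and to about 65° in the form it reaches. At the saddle point the dihedral angle C8-N4-C6-C5 comes to 162°. What meets what along each edge as the rings go by? On the edge where C8 faces C10, the closest contact at the saddle point is O3···H10 at 2.10 Å. On the edge where C7 faces C5, the closest contact at the saddle point is H1···H2 at 1.71 Å. The potential aims to copy ωB97M-V with def2-TZVPD. Does the link itself stretch at the top, and do the angles at N4 open to let the rings past? N4-C6 runs from 1.42 Å in the form it leaves to 1.45 Å at the transition state and to 1.42 Å in the form it reaches. In the form it leaves the angle C7-N4-C6 is 127°, at the saddle point 135°, in the form it reaches 127°. What does the passage cost, and do start and end sit level? Barriers count from the starting form, as gas-phase electronic energy, unless said otherwise. The turn meets a 29.3 kcal/mol barrier in electronic energy and a barrier of 30.3 kcal/mol in free energy at 298 K, low modes after Grimme. The path was traced from one initial conformer. End minus start comes to 0.3 kcal/mol in electronic energy, and the two count as level. The free energy of the step at 298 K comes to 0.2 kcal/mol. Only this passage was computed, not the one that brings C8 past C5.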